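Let us start with what is drawn on the board. The diene `[CH2:7]=[CH:5][C:1](=[CH2:4])F` carries a fluorine on C1, an inner carbon of the chain that runs C4, C1, C5, C7. The partner `[CH2:3]=[C:9](Br)C=O` has its double bond between C3 and C9. C9 bears both the bromine and the aldehyde group, while C3 is a plain methylene end. In the product `O=C[C@:9]1(Br)[CH2:3][CH2:7][CH:5]=[C:1](F)[CH2:4]1` a new bond C7-C3 forms and a new bond C4-C9 forms. C5-C1 rises to a double bond while C4-C1, C5-C7 and C3-C9 drop to single bonds, and the reacting atoms make a ring of six at the transition state, endo, with the diene s-cis.

What would one say from the structures alone? The forecaster reasoned that the aldehyde and the bromine make the alkene partner eager to react. It thought that the fluorine leaves the diene close to an ordinary one. The forecaster expected the fully substituted C9 to get in the way of the new bond there, and it expected the diene to pay for its s-cis shape up front. For the reaction energy the forecaster reasoned that two pi bonds are traded for two sigma bonds in a new ring, and it expected the loss of conjugation with the aldehyde to take something back.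

Now we need an energy, and a convention for it: unless something else is named, an energy here is an electronic energy at ωB97M-V/def2-TZVP on geometries from B3LYP-D3(BJ)/def2-SVP in the gas phase, and a barrier is counted from the separated molecules. With that settled, we write next to the saddle point a barrier of 17.3 kcal/mol in electronic energy above the separated molecules at ωB97M-V/def2-TZVP//B3LYP-D3(BJ)/def2-SVP in the gas phase. The blind forecast of 20.0 kcal/mol for the barrier in electronic energy above the separated molecules at ωB97M-V/def2-TZVP//B3LYP-D3(BJ)/def2-SVP in the gas phase was 2.7 kcal/mol too high. On the product side of the board, the blind forecast of -36.0 kcal/mol for the reaction energy in electronic energy between the separate, relaxed molecules of the two sides at ωB97M-V/def2-TZVP//B3LYP-D3(BJ)/def2-SVP in the gas phase was 12.7 kcal/mol too high.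

From where do we count? Starting at the other zero, the same saddle point has a barrier of 18.5 kcal/mol in electronic energy above the complex of the two partners at ωB97M-V/def2-TZVP//B3LYP-D3(BJ)/def2-SVP in the gas phase.

Then we keep the geometries and change the level: the barrier in electronic energy above the separated molecules in the gas phase, always with the saddle point and the minima on both sides as optimised at B3LYP-D3(BJ)/def2-SVP, comes to 9.5 kcal/mol at B3LYP-D3(BJ)/def2-SVP, 12.8 kcal/mol at M06-2X/6-31G(d), 7.6 kcal/mol at PBE0-D3(BJ)/def2-SVP and 17.3 kcal/mol at ωB97M-V/def2-TZVP. Against the geometry's own level, going from B3LYP-D3(BJ)/def2-SVP to M06-2X/6-31G(d)//B3LYP-D3(BJ)/def2-SVP, in electronic energy in the gas phase, raises the barrier, counted from the separated molecules, by 3.3 kcal/mol. For the remaining functional, going from B3LYP-D3(BJ)/def2-SVP to PBE0-D3(BJ)/def2-SVP//B3LYP-D3(BJ)/def2-SVP, in electronic energy in the gas phase, lowers the barrier, counted from the separated molecules, by 1.9 kcal/mol.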